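The forecaster could see the structures and the bonds that change, while the numbers of the calculation it could not see. The structures come first.

The step as drawn is `C[C@H:6](c1ncco1)[OH:7].C1CC[C:5](=[O:4])C1>>C[C:6](c1ncco1)=[O:7].C1CC[CH:5]([OH:4])C1`. As drawn, from left to right, this step is an uncatalysed transfer of two hydrogens from an alcohol to a carbonyl group. Partner A is `C[C@@H:6]([OH:7])c1ncco1`, which bears C6, H6, O7 and H7, and partner B is `[O:4]=[C:5]1CCCC1`, which bears O4 and C5.

What do the drawings give away? C6 carries a methyl group, an oxazole ring, H6 and O7, and O7 carries H7. The oxazole ring is attached to C6 through its carbon between nitrogen and oxygen. C5 is the carbonyl carbon of a five-membered ring, and O4 is its oxygen. H6-C5 and H7-O4 form, while H6-C6 and O7-H7 break. C6-O7 rises to a double bond and C5-O4 drops to a single bond. In the products C5 bears the former H6, O4 bears the former H7, and O7 is a carbonyl oxygen on C6.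

How high should the climb be? The forecaster reasoned that no acid, base or metal would assist the transfer. It expected a costly step because two strong bonds would break at once and the two carbon centres would have to approach each other closely.

Where should the saddle point sit? The forecaster reasoned that the step would trade one secondary alcohol and one ketone for another pair of the same type. It expected a near thermoneutral reaction, so the transition state should stand roughly midway between reactant and product. It concluded that the transition state should be central.

How should the two moving hydrogens stand? The forecaster pictured H6 nearly equidistant between C6 and C5. It pictured H7 roughly shared between O7 and O4.

Now the energies. For all that comes next, unless something else is named, an energy here is an electronic energy with zero-point energy at B3LYP-D3(BJ)/def2-TZVP on geometries from B3LYP-D3(BJ)/def2-SVP in the gas phase, and a barrier is counted from the separated molecules. For the step as a whole the calculation places a reaction energy of 4.9 kcal/mol in electronic energy with zero-point energy between the separate, relaxed molecules of the two sides at B3LYP-D3(BJ)/def2-TZVP//B3LYP-D3(BJ)/def2-SVP in the gas phase. At this level the step is more uphill than the near thermoneutral reaction that the forecaster expected.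

How is the climb put together? The 51.3 kcal/mol of electronic energy to distort partner A, the 16.9 kcal/mol of electronic energy to distort partner B and the electronic interaction energy of -46.6 kcal/mol between them add up to the barrier of 21.6 kcal/mol in electronic energy above the separated molecules at B3LYP-D3(BJ)/def2-SVP in the gas phase. Partner by partner, the electronic distortion energy of partner B at B3LYP-D3(BJ)/def2-SVP in the gas phase, 16.9 kcal/mol, is smaller than that of partner A, 51.3 kcal/mol.

And its height? The climb comes out as a 24.3 kcal/mol barrier in electronic energy with zero-point energy above the separated molecules at B3LYP-D3(BJ)/def2-TZVP//B3LYP-D3(BJ)/def2-SVP in the gas phase. The blind forecast of 36.0 kcal/mol for the barrier in electronic energy with zero-point energy above the separated molecules at B3LYP-D3(BJ)/def2-TZVP//B3LYP-D3(BJ)/def2-SVP in the gas phase lies 11.7 kcal/mol over the calculated value.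

Next, the carbon end of the transfer. For the bond that H6 leaves, the optimised structures have H6-C6 measuring 1.11 Å at the reactant end of the path and H6-C6 measuring 1.34 Å at the transition state. The forecast of 1.40 Å for H6-C6 is 0.06 Å longer than the calculated value and counts as a hit.

Then the oxygen end. For the bond that H7 makes at O4, the path shows H7-O4 measuring 0.97 Å at the product end of the path and H7-O4 measuring 1.18 Å at the transition state. The forecast of 1.20 Å for H7-O4 is 0.02 Å longer than the calculated value and counts as a hit.

What moves at the saddle point? The computed structure has a single imaginary frequency of 1460i cm-1. H7-O4 makes up 31% of the stretching of the four forming and breaking bonds in the imaginary mode, and H6-C6 makes up 19% of the stretching of the four forming and breaking bonds in the imaginary mode.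

What happens to the charge? By bond order is meant the Wiberg bond order in the IAO basis, by charge the IAO charge, at B3LYP-D3(BJ)/def2-SVP. Partner A has given up 0.18 e of charge at the transition state, and partner B has taken up 0.18 e of charge at the transition state. The carbonyl carbon of partner B goes from C5 with a charge of 0.41 e at the reactant end of the path to C5 with a charge of 0.27 e at the transition state.

Where on the path does the saddle point stand? The path runs in one stage. Along the path H6-C6 and O7-H7 change together. The bond order of H6-C5 at the transition state, 0.45, and that of H7-O4, 0.45, are about the same, and the bond order of H6-C6 at the transition state, 0.45, and that of O7-H7, 0.43, are about the same. Across the four bonds the structure has a synchronicity of 0.99 at the transition state. On average the four forming and breaking bonds stand at 49% of their change in bond order at the transition state. The blind forecast that the transition state would be central holds: the saddle point is central.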